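`Fc1ccc([N:9]=[N+:1]=[N-:6])cc1.C[C:4]#[CH:3]`

Five atoms make the ring I have to watch: N9, N1 and N6 of the azide, C3 and C4 of the alkyne. I write the step down: `Fc1ccc([N:9]=[N+:1]=[N-:6])cc1.C[C:4]#[CH:3]>>C[c:4]1[n:9](-c2ccc(F)cc2)[n:1][n:6][cH:3]1`. The step drawn here, read from left to right, is a 1,3-dipolar cycloaddition of an azide to an alkyne.

Now I read the left side atom by atom. N9 is the azide nitrogen bonded to the benzene ring. That ring carries fluorine opposite N9. N1 is the middle nitrogen, with the formal plus charge. N6 is the terminal nitrogen, with the formal minus charge. On the alkyne, C3 bears the hydrogen. C4 bears the methyl group. C3 and C4 are joined by a triple bond.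

Next the right side. I trace the new ring: N9 to N1, N1 to N6, N6 to C3, C3 to C4, C4 back to N9. It has five members, three nitrogens and two carbons. The methyl group sits on C4, beside N9. The fluorinated ring stays on N9. The hydrogen stays on C3. So two bonds form: N9-C4 and N6-C3. No atom leaves. I commit to this reading and move on.

That is all the drawing tells me. The rest needs numbers, so I fix my terms first. The setting, unless another is named: electronic energy, B3LYP-D3(BJ)/def2-SVP, the gas phase, with a barrier measured from the complex of the two partners. By bond order is meant the Wiberg bond order in the IAO basis, by charge the IAO charge.

I follow the path from the azide and the alkyne toward the ring. Where does the transition state lie? The transition state lies at 29% of the stretch of the path in which the bonds change. I look at N9-C4 and N6-C3 at that place. At 29% of the stretch of the path in which the bonds change, the electronic energy at B3LYP-D3(BJ)/def2-SVP in the gas phase is 20.2 kcal/mol above the complex of the two partners, with N9-C4 at 2.29 Å (bond order 0.23), N6-C3 at 2.08 Å (0.34).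

How high is the barrier? The calculation gives a 20.2 kcal/mol barrier at B3LYP-D3(BJ)/def2-SVP in the gas phase, in electronic energy, above the complex of the two partners, next to a 25.0 kcal/mol barrier at ωB97M-V/def2-TZVP//B3LYP-D3(BJ)/def2-SVP in the gas phase, in electronic energy, above the complex of the two partners.

Is this transition state early or late? Early or late is judged here by the bond orders: on average the two forming bonds have come 22% of their way at the transition state (early under 40%, late over 60%), which makes it early; the place on the way, in per cent of the stretch, is a second measure. The path runs in one stage.

I turn to N9-C4 and N6-C3 once more. At 97% of the stretch of the path in which the bonds change, the electronic energy at B3LYP-D3(BJ)/def2-SVP in the gas phase is 50.8 kcal/mol below the complex of the two partners, with N9-C4 at 1.49 Å (bond order 1.13), N6-C3 at 1.38 Å (1.28). The point at 97% of that stretch is not the path's end: its energy stands 13.0 kcal/mol above the minimum at the product end of the path. The step has a reaction energy of -63.8 kcal/mol at B3LYP-D3(BJ)/def2-SVP in the gas phase, in electronic energy, between the minima at the two ends of the path.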